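Read the groups off first, in `N[O:2][C:6](=O)[N:7]=[C:8](N)N>>N[O:2][C:8](N)(N)[N:7]=[C:6]=O`: C6 is a carbonyl carbon bonded to O2 and N7, O2 bears an amino group, and C8 bears two amino groups beside its double bond to N7.

This step is classed by the bonds that change in it: a carbon-oxygen bond forms, a carbon-oxygen bond breaks, a carbon-nitrogen single bond becomes a double bond and a carbon-nitrogen double bond becomes a single bond; the other members are steps that start from one molecule, taken from a public data set and computed anew, that share this pattern. For the class it counts which bonds change and which of them share an atom, nothing else in the molecule; no member has more than 9 non-hydrogen atoms.

Reactant and product are isomers, and the aminooxy group is what changes its carbon. N7 stands between the two carbons, so C6 and C8 are the ends of a three-atom chain, with O2 bonded to one end in the reactant and to the other end in the product. C8-O2 forms as a new bond, and C6-O2 breaks. C8-N7 drops to a single bond, and C6-N7 rises to a double bond. At the saddle point O2, C6, N7 and C8 form a ring of four atoms. New in the product is an isocyanate group, with N7 doubly bonded to C6 and C6 doubly bonded to its oxygen. C8 now bears four single bonds: to O2, to N7 and to its two amino groups.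

B3LYP-D3(BJ)/def2-SVP, gas phase, for energies, geometries and harmonic frequencies alike; in this class one molecule passes through the saddle point, and both barriers count from the minimum at the reactant end of the path. Vibrations keep half a quantum each even at absolute zero: the zero-point energy; its change on the way to the saddle point goes into the barrier. The electronic barrier of this step, 38.0 kcal/mol, becomes 36.9 kcal/mol with zero-point energy: the correction amounts to -1.1 kcal/mol. Among 66 steps of this class the correction runs from -2.8 kcal/mol to -1.3 kcal/mol in four cases of five, with -2.2 kcal/mol as its median; the step told here lies over that range. With 2.2 kcal/mol taken off, the electronic barrier met the barrier with zero-point energy within 0.9 kcal/mol in at least four of five counted steps; the same serves for a further step of the class. On this step the rule predicts 35.8 kcal/mol, the calculation finds 36.9 kcal/mol, 1.1 kcal/mol away, outside the margin.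

How often such an estimate holds was counted on some computed cases of the class; for further cases it may hold less often.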